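`[N-:1]=[N+:9]=[O:2].Fc1ccc([C:6]#[CH:7])cc1`

Two bonds have to be made, O2-C7 and N1-C6, and none has to be broken outright in `[N-:1]=[N+:9]=[O:2].Fc1ccc([C:6]#[CH:7])cc1>>Fc1ccc(-[c:6]2[n:1][n:9][o:2][cH:7]2)cc1`. As drawn, from left to right, this step is a 1,3-dipolar cycloaddition of nitrous oxide to an alkyne. Nitrous oxide, `[N-:1]=[N+:9]=[O:2]`, is a chain of three atoms: N1 at one end carries the formal negative charge, the central N9 carries the formal positive charge, and O2 stands at the other end. The second molecule, `[CH:7]#[C:6]c1ccc(F)cc1`, is a terminal alkyne: C7 bears a hydrogen, and C6 bears a benzene ring with a fluorine para to the alkyne. C7-C6 is drawn as a triple bond in the alkyne and as a ring bond in the product, while O2-N9 and N9-N1 are drawn as double bonds in nitrous oxide and as ring bonds in the product. New in the product is a five-membered ring of two carbons, two nitrogens and one oxygen, in which C7 now bears O2 along with its hydrogen, and C6 bears N1 along with the fluorophenyl ring. Electronic energies in the gas phase, barriers from the separated molecules; both levels on geometries from B3LYP-D3(BJ)/def2-SVP. The barrier of this step: 33.1 kcal/mol at M06-2X/def2-TZVP; 29.9 kcal/mol at ωB97M-V/def2-TZVP; the move, -3.2 kcal/mol. In its class 119 steps are computed alike, median move -3.2 kcal/mol; eight of ten moves range from -3.5 kcal/mol to -3.0 kcal/mol: this step lies inside that span. What to allow for on a next step of this class computed alike: 0.3 kcal/mol around the barrier at M06-2X/def2-TZVP with the class's median added, as in eight of ten or more of these steps. The bare distance between this step's two barriers is 3.2 kcal/mol; the sum comes to 29.9 kcal/mol with the median, 0.0 kcal/mol away: within the allowance. The 119 steps counted include this step.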